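`F[C:7]1=[C:3](Cl)[CH2:4][N:1]=[N:8][CH2:2]1`

Study note for later, keep the labels straight. Fluorine sits on C7 and chlorine sits on C3, and those two carbons share the ring double bond. Next to them are two methylene carbons: C2 is bonded to C7, and C4 is bonded to C3. Each methylene also carries a nitrogen, C2 on N8 and C4 on N1, and the two nitrogens are joined by a double bond. The drawn ring has six atoms. Neither halogen stands on a carbon bonded to nitrogen; each stands one bond away from such a carbon.

The step as drawn: `F[C:7]1=[C:3](Cl)[CH2:4][N:1]=[N:8][CH2:2]1>>F[C:7]([C:3](Cl)=[CH2:4])=[CH2:2].[N:1]#[N:8]`.

As drawn, from left to right, this step is a retro-Diels-Alder loss of dinitrogen from a 3,6-dihydropyridazine to a diene.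

Bookkeeping from the drawing. C4-N1 breaks and C2-N8 breaks. C4-C3 rises to a double bond, C7-C2 rises to a double bond, and C3-C7 drops to a single bond. N8-N1 ends as the triple bond of dinitrogen. One ring goes in, and a chain of four carbons plus a separate dinitrogen come out. In that chain C3 and C7 are the internal carbons, each with its halogen, and C4 and C2 are the terminal methylene carbons.

Next, what a forecaster expected from these structures alone. The forecaster pictured six electrons moving in a closed loop. It reasoned that the two breaking bonds should be almost equivalent, since both halogens stand on carbons that become internal in the diene. The forecaster judged their influence on the two ruptures to be small and similar. The forecaster concluded that C2-N8 and C4-N1 would change together. It expected a concerted path in one stage. The forecaster reasoned that losing so stable a molecule as dinitrogen should make the step strongly exothermic. The forecaster inferred that the transition state would be early, with the nitrogen-nitrogen bond still short of triple. The forecaster reasoned that the closed loop should keep the barrier below the cost of a homolysis, and it guessed a figure for that barrier.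

Now the path itself, walked from the reactant end onward. Barriers are counted from the minimum at the reactant end of the path; unless something else is named they are given in electronic energy, in the gas phase, at B3LYP-D3(BJ)/def2-SVP. For the bonds, by bond order is meant the Wiberg bond order in the IAO basis, by charge the IAO charge.

Where do the two carbon-nitrogen bonds stand near the start of the stretch? At 2% of the stretch of the path in which the bonds change the electronic energy at B3LYP-D3(BJ)/def2-SVP in the gas phase is 2.1 kcal/mol above the minimum at the reactant end of the path, with C4-N1 at 1.52 Å (bond order 0.93), C2-N8 at 1.53 Å (0.92).

The next thing to locate is the saddle point. Where on the stretch does it sit? The transition state comes at 34% of the stretch of the path in which the bonds change.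

What do the two carbon-nitrogen bonds look like up there? At 34% of the stretch of the path in which the bonds change the electronic energy at B3LYP-D3(BJ)/def2-SVP in the gas phase is 10.1 kcal/mol above the minimum at the reactant end of the path, with C4-N1 at 1.79 Å (bond order 0.62), C2-N8 at 1.87 Å (0.57).

How high is this saddle point? The climb to it comes out as a barrier in electronic energy above the minimum at the reactant end of the path at B3LYP-D3(BJ)/def2-SVP in the gas phase that comes to 10.1 kcal/mol. Right beside that stands a barrier in electronic energy above the minimum at the reactant end of the path at ωB97M-V/def2-TZVP//B3LYP-D3(BJ)/def2-SVP in the gas phase that comes to 12.7 kcal/mol. As for the height, the blind forecast of 35.0 kcal/mol for the barrier in electronic energy above the minimum at the reactant end of the path at B3LYP-D3(BJ)/def2-SVP in the gas phase came out 24.9 kcal/mol too high.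

Concerning position, the blind forecast that the transition state would be early holds: judged by how far the bond changes have come, the transition state is early. The forecast that the path would run in one stage holds: the path runs in one stage.

Now compare the progress of the two breaking bonds with each other. At the transition state, C2-N8 and C4-N1 are about equally far along. Over the whole stretch, C4-N1 reaches half of its change at 42% of the stretch of the path in which the bonds change, and C2-N8 reaches half of its change at 40% of that stretch. Regarding the sequence of the two ruptures, the blind forecast that the two bonds would change together along the path is left without a verdict here.

One more point of the stretch remains to look at, and again the carbon-nitrogen bonds are what to read there. At 97% of the stretch of the path in which the bonds change the electronic energy at B3LYP-D3(BJ)/def2-SVP in the gas phase is 22.3 kcal/mol below the minimum at the reactant end of the path, with C4-N1 at 2.47 Å (bond order 0.06), C2-N8 at 2.51 Å (0.05). At 97% of that stretch the path is not yet at its end: the energy there lies 11.6 kcal/mol above the minimum at the product end of the path. The whole step carries a reaction energy in electronic energy between the minima at the two ends of the path at B3LYP-D3(BJ)/def2-SVP in the gas phase that comes to -33.9 kcal/mol. With the geometries unchanged, a better level, ωB97M-V/def2-TZVP, gives this step a reaction energy of -39.1 kcal/mol.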